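`O=CC[C:3](CC=O)=[O+:8][O-:7].CC[OH:5]`

C3-O5, O7-H5 and O5-H5 are the bonds to be made and broken in the reaction as drawn: `O=CC[C:3](CC=O)=[O+:8][O-:7].CC[OH:5]>>CC[O:5][C:3](CC=O)(CC=O)[O:8][OH:7]`. As drawn, from left to right, this step is an addition of the O-H bond of a single water or alcohol molecule across a carbonyl oxide, computed in the gas phase.

On the left stand two molecules. In the carbonyl oxide, C3 is doubly bonded to O8; O8 carries a formal positive charge and a single bond to O7, which carries a formal negative charge. Besides O8, C3 bears two identical chains, each a methylene group ending in an aldehyde group. The alcohol is ethanol, whose oxygen O5 holds an ethyl group and H5. On the right stands one open-chain peroxide with no formal charges. C3-O5 forms, joining the ethanol oxygen to the carbon of the carbonyl oxide. O7-H5 forms at the terminal oxygen, and O5-H5 is lost: H5 passes from O5 to O7. C3-O8 drops to a single bond. In the product, C3 carries four single bonds, to O5, to O8 and to the two chains. O5 holds the ethyl group and C3, and O8 and O7 with H5 form a hydroperoxy group on C3.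

By reaction energy is meant the difference between the separate, relaxed molecules of the two sides; electronic energies in the gas phase are used throughout; both levels are run on one set of geometries, from B3LYP-D3(BJ)/def2-SVP. This step's reaction energy reads -40.4 kcal/mol at B3LYP/def2-SVP and -46.3 kcal/mol at B3LYP-D3(BJ)/def2-SVP, a shift of -5.9 kcal/mol. Within the class, over 124 counted steps, the shift has its median at -4.9 kcal/mol; -6.9 kcal/mol to -2.9 kcal/mol holds eight of ten; this step, one of those counted, lies inside that span. As to a further step of the class, the class's rule gives that step's reaction energy at B3LYP-D3(BJ)/def2-SVP as the one at B3LYP/def2-SVP less 4.9 kcal/mol, with a margin of 2.0 kcal/mol, that span's farthest reach from its median; such a margin covers the move from one level to the other and says nothing of the error left at the second. Worked on this step, -40.4 kcal/mol less 4.9 kcal/mol makes -45.3 kcal/mol; the value computed at B3LYP-D3(BJ)/def2-SVP is -46.3 kcal/mol, a gap of 1.0 kcal/mol, inside the margin; without the median shift the two values lie 5.9 kcal/mol apart.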